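Student: In `C/[C:1](=[CH:6]/[CH-:2][N+:9](c1ccccc1)=[CH2:10])[CH3:8]>>C[C:1](/[CH:6]=[CH:2]\[N:9](c1ccccc1)[CH3:10])=[CH2:8]`, what happens to the hydrogen H8, and how high is the climb?

Tutor: Start with the two bonds drawn as changing: H8-C10 forms and H8-C8 breaks. As drawn, from left to right, this step is a [1,6] shift of hydrogen from a methyl group, cis to the dipole on the far carbon of the vinyl group, to the methylene end of a vinyl azomethine ylide, giving an N-methyl-1-aminodiene.

Now read the atoms that lie between those two carbons. C8 is a methyl carbon on C1, and C1 also bears a second methyl group, which keeps all its bonds as drawn. C1 is double-bonded to C6, and C6 is joined to C2, which carries the formal negative charge. C2 is joined to N9, which carries the formal positive charge, the phenyl ring and the double bond to C10. H8 therefore has to pass from one end of this chain to the other. The chain itself is redrawn too: C8-C1 rises to a double bond, C1-C6 drops to a single bond, C6-C2 rises to a double bond, and N9-C10 drops to a single bond. The product carries neither formal charge.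

That leaves several open questions. How long are the two bonds to H8 at the saddle point? Has either of them come further than the other? Where does the saddle point lie between reactant and product? And what does the passage cost?

Begin with the lengths. The reactant end of the path has an H8-C8 distance of 1.12 Å at the reactant end of the path, and the product end has an H8-C10 distance of 1.10 Å at the product end of the path. Between these, the optimised saddle point has lengths of 1.55 Å for H8-C10 and 1.26 Å for H8-C8 at the transition state.

How far has each bond come? By bond order is meant the Wiberg bond order in the IAO basis, by charge the IAO charge, at B3LYP-D3(BJ)/def2-SVP. In these terms, H8-C10 stands at 30% of its change in bond order at the transition state, and H8-C8 stands at 32% of its change in bond order. H8-C8 and H8-C10 are about equally far along at the transition state. The calculation assigns the pair a synchronicity of 0.97 at the transition state.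

What about the chain? Its outer bonds show a C8-C1 bond order of 1.25 at the transition state and an N9-C10 bond order of 1.21, and its inner bonds show a C6-C2 bond order of 1.40 and a C1-C6 bond order of 1.46.

How much charge does H8 carry on its way? It holds 0.13 e on H8 at the reactant end of the path, and then 0.14 e on H8 at the transition state.

Now place the saddle point on the path. The two forming and breaking bonds have made 31% of their change in bond order on average, and this is an early transition state. The path has a single stage.

Now for the cost. What follows is electronic energy at PBE0-D3(BJ)/def2-SVP on geometries from B3LYP-D3(BJ)/def2-SVP in the gas phase, with each barrier counted from the reactant at its lowest located minimum, wherever nothing else is named. Across the methods tried, on the geometries optimised at B3LYP-D3(BJ)/def2-SVP, the saddle point's and those of the minima on both sides, the barrier in electronic energy above the reactant at its lowest located minimum in the gas phase comes to 6.1 kcal/mol at B3LYP-D3(BJ)/def2-SVP, 8.4 kcal/mol at B3LYP-D3(BJ)/def2-TZVP, 8.4 kcal/mol at ωB97M-V/def2-TZVP, 7.3 kcal/mol at ωB97X-D/6-311+G(d,p) and 4.4 kcal/mol at PBE0-D3(BJ)/def2-SVP.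

Where does the step end? The calculation arrives at a reaction energy that comes to -22.7 kcal/mol between the reactant and the product, each at its lowest located minimum, in electronic energy at PBE0-D3(BJ)/def2-SVP//B3LYP-D3(BJ)/def2-SVP in the gas phase.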